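What stands on the reacting atoms before anything moves? In `c1ccc([C:6]#[N+:8][S-:2])cc1` a phenyl ring sits on C6, C6 is triply bound to N8, and S2 closes the chain with its formal negative charge. In `CCO[C:4]#[CH:7]` an ethoxy group sits on C4, and C7 carries a hydrogen at the other end of the triple bond. The reaction as drawn is `c1ccc([C:6]#[N+:8][S-:2])cc1.CCO[C:4]#[CH:7]>>CCO[c:4]1[c:6](-c2ccccc2)[n:8][s:2][cH:7]1`. As drawn, from left to right, this step is a 1,3-dipolar cycloaddition of a nitrile sulfide to an alkyne. Two bonds form, C6-C4 and S2-C7. The product holds a five-membered ring.

What would one dare to say from the drawing alone? The forecaster reasoned that a fragile dipole with a weak nitrogen-sulfur linkage and a narrow frontier gap would react readily with an alkyne. It expected the ethoxy group to raise the occupied frontier orbital of the alkyne and strengthen the interaction with the dipole. It expected the step to run downhill because two pi bonds would be traded for two sigma bonds. The forecaster reasoned that an aromatic ring would be created from a high-energy dipole.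

Before any number can be trusted, what exactly is being counted? Unless the sentence names something else, read every energy as electronic energy at ωB97M-V/def2-TZVP on geometries from B3LYP-D3(BJ)/def2-SVP in the gas phase and every barrier as measured from the separated molecules. How high, then, is the saddle point? The calculation gives a 12.7 kcal/mol barrier in electronic energy above the separated molecules at ωB97M-V/def2-TZVP//B3LYP-D3(BJ)/def2-SVP in the gas phase. On that height, the blind forecast of 9.0 kcal/mol for the barrier in electronic energy above the separated molecules at ωB97M-V/def2-TZVP//B3LYP-D3(BJ)/def2-SVP in the gas phase lies 3.7 kcal/mol under the calculated value.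

Does the figure depend on where the count starts? The path has its reactant minimum in a complex of the two partners, and the same saddle point then shows a 19.7 kcal/mol barrier in electronic energy above the complex of the two partners at ωB97M-V/def2-TZVP//B3LYP-D3(BJ)/def2-SVP in the gas phase. How far apart do the two zeros lie? Counted from the complex of the two partners the barrier in electronic energy at B3LYP-D3(BJ)/def2-SVP in the gas phase is 8.2 kcal/mol higher than counted from the separated molecules. One caution: in a basis of this size each partner borrows the other's basis functions once the two are close, which lowers the complex and the transition state by a few kcal/mol against the separated molecules (basis-set superposition).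

Does the height stay put when the method changes and the structures do not? Level after level on the same structures (the saddle point and the minima on both sides, from B3LYP-D3(BJ)/def2-SVP), the barrier in electronic energy above the separated molecules in the gas phase reads 8.5 kcal/mol at B3LYP-D3(BJ)/def2-SVP, 15.8 kcal/mol at B3LYP/6-31G(d), 8.4 kcal/mol at B3LYP-D3(BJ)/6-31G(d), 15.2 kcal/mol at ωB97X-D/def2-TZVP and 12.7 kcal/mol at ωB97M-V/def2-TZVP. Each of these can be set against the level of the geometry. In one comparison, from B3LYP-D3(BJ)/def2-SVP to B3LYP/6-31G(d)//B3LYP-D3(BJ)/def2-SVP the barrier, counted from the separated molecules, rises by 7.3 kcal/mol; both barriers are in electronic energy in the gas phase. In a second, from B3LYP-D3(BJ)/def2-SVP to B3LYP-D3(BJ)/6-31G(d)//B3LYP-D3(BJ)/def2-SVP the barrier, counted from the separated molecules, moves by 0.1 kcal/mol: the two values count as about the same; both barriers are in electronic energy in the gas phase. In a third, from B3LYP-D3(BJ)/def2-SVP to ωB97X-D/def2-TZVP//B3LYP-D3(BJ)/def2-SVP the barrier, counted from the separated molecules, rises by 6.7 kcal/mol; both barriers are in electronic energy in the gas phase.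

What does a surrounding continuum do to the count? At B3LYP-D3(BJ)/def2-SVP, in electronic energy, a conductor-like polarizable continuum model of acetonitrile in place of the gas phase raises the barrier, counted from the separated molecules, by 3.3 kcal/mol. Beside it stands a second treatment of that solvent: at B3LYP-D3(BJ)/def2-SVP, in electronic energy, the SMD (solvation model based on density) continuum model of acetonitrile in place of the gas phase raises the barrier, counted from the separated molecules, by 3.5 kcal/mol. For another solvent, at B3LYP-D3(BJ)/def2-SVP, in electronic energy, a conductor-like polarizable continuum model of toluene in place of the gas phase raises the barrier, counted from the separated molecules, by 1.8 kcal/mol. Its second treatment completes the set: at B3LYP-D3(BJ)/def2-SVP, in electronic energy, the SMD (solvation model based on density) continuum model of toluene in place of the gas phase raises the barrier, counted from the separated molecules, by 2.4 kcal/mol.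

Where does the step lead? The path ends with a -83.3 kcal/mol reaction energy in electronic energy between the minima at the two ends of the path at ωB97M-V/def2-TZVP//B3LYP-D3(BJ)/def2-SVP in the gas phase. The geometry's own level shows a -76.1 kcal/mol reaction energy in electronic energy between the minima at the two ends of the path at B3LYP-D3(BJ)/def2-SVP in the gas phase. The calculation also has a -90.5 kcal/mol reaction energy in electronic energy between the separate, relaxed molecules of the two sides at ωB97M-V/def2-TZVP//B3LYP-D3(BJ)/def2-SVP in the gas phase. The blind forecast of -75.0 kcal/mol for the reaction energy in electronic energy between the separate, relaxed molecules of the two sides at ωB97M-V/def2-TZVP//B3LYP-D3(BJ)/def2-SVP in the gas phase lies 15.5 kcal/mol over the calculated value.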